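The bonds to make and to break sit in this drawing: `N#C[C:6]#[N+:8][O-:9].COC[C:3](C(=O)OC)=[CH2:4]>>COC[C@@:3]1(C(=O)OC)[O:9][N:8]=[C:6](C#N)[CH2:4]1`. Two have to be made, C6-C4 and O9-C3, and they form in the same step. Nothing breaks outright as drawn: C4-C3 drops to a single bond, and C6-N8 drops from a triple to a double bond. N8-O9 is drawn as a single line on both sides of the arrow.

Look at what each partner brings. One is a nitrile oxide: C6 carries a cyano group and is triple-bonded to N8, N8 bears a formal plus charge, and O9 at the end of the chain bears a formal minus charge. The other is an alkene with two different ends: C3 carries an ester group and a methoxymethyl group, and C4 is a methylene end with two hydrogens.

So three atoms of one partner, C6, N8 and O9, meet two atoms of the other, C3 and C4, and the drawing fixes who goes where. The carbon end of the nitrile oxide goes to the methylene end, and the oxygen end goes to the carbon that carries the two substituents. At the saddle point these reacting atoms form a ring of five.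

The product as drawn is a five-membered ring that runs O9, N8, C6, C4, C3 and back to O9. Its one ring double bond is C6-N8, the cyano group stays on C6, and N8 and O9 carry no formal charge. C3 now holds four different groups, namely O9, C4, the ester group and the methoxymethyl group, and the drawing shows one configuration at that centre.

How high is the barrier to getting there? Energies are electronic, at B3LYP-D3(BJ)/def2-SVP; the barrier is counted from the complex of the two partners; each number in a solvent rests on single points at the gas-phase geometries and is set against the gas phase; 0.5 kcal/mol or less counts as about the same. The calculation gives this step a barrier of 13.9 kcal/mol in the gas phase. With the conductor-like model, acetonitrile lowers the barrier by 0.8 kcal/mol; toluene lowers it by 0.4 kcal/mol: the second counts as about the same as in the gas phase. The ester group on C3 and the cyano group on C6 stay in place through the step. With SMD, acetonitrile lowers the barrier by 0.8 kcal/mol; toluene leaves it unchanged to the tenth of a kcal/mol: the second counts as about the same as in the gas phase. Which of the two continuum models is used, the conductor-like one or SMD, moves the barrier by no more than 0.5 kcal/mol for either solvent. Charges are IAO charges. The labelled atoms are C6, N8 and O9 of the nitrile oxide and C3 and C4 of the alkene, and at them C6-C4 and O9-C3 form, C4-C3 drops to a single bond and C6-N8 drops from a triple to a double bond. Signs aside, the labelled atoms bear 0.18 e less charge at the transition state than at the reactant end of the path. Of every 100 steps computed alike whose labelled atoms bear over 0.10 e less charge, signs aside, at the transition state, acetonitrile in the conductor-like model lowers the barrier in 31, leaves it about the same in 37 and raises it in 32: this step is one of the 31 with the lower barrier; in SMD acetonitrile lowers this step's barrier.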